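Which bonds have to be made and broken in the step `CC[C:5](=[O:2])[CH-:9][N+:3]#[C:4]c1ccccc1OC>>CC[c:5]1[o:2][c:4](-c2ccccc2OC)[n:3][cH:9]1`, and what sits at the atoms that react? The step drawn here, read from left to right, is a ring closure of a C-acyl nitrile ylide to an oxazole.

The one new bond is C4-O2, and it closes the ring. The drawing shows no bond that is gone outright: the remaining changes lie between atoms that are already joined.

The reactant is an open chain with two formal charges. C5 is a carbonyl carbon, double-bonded to O2, and it carries an ethyl group and C9. C9 carries one hydrogen and the formal negative charge, and it is bonded to N3. N3 carries the formal positive charge and is triple-bonded to C4. C4 carries a phenyl ring with a methoxy group ortho to the point of attachment.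

The product is a neutral five-membered ring with one oxygen and one nitrogen. Its ring runs from C5 through O2, C4, N3 and C9, and C9 is bonded back to C5. Written with localised bonds, this ring has two double bonds. C5-O2 drops to a single bond, C9-C5 rises to a double bond, and C4-N3 drops to a double bond. O2 now joins C5 to C4. In the ring, C5 bears the ethyl group, C4 bears the methoxyphenyl group, and C9 bears its hydrogen.

Reaction energies are differences between the reactant and the product, each at its lowest located minimum; all energies are electronic energies in the gas phase; one set of geometries, optimised at B3LYP-D3(BJ)/def2-SVP, serves both levels. The reaction energy of this step is -37.0 kcal/mol at B3LYP-D3(BJ)/def2-SVP, -34.5 kcal/mol at B3LYP-D3(BJ)/def2-TZVP: the reaction energy shifts by +2.5 kcal/mol. In this class, with 54 steps counted, the shift has its median at +2.3 kcal/mol; +1.6 kcal/mol to +3.0 kcal/mol holds eight of ten; this step, one of those counted, lies inside that span. For a further step in this class, the class's rule gives that step's reaction energy at B3LYP-D3(BJ)/def2-TZVP as the one at B3LYP-D3(BJ)/def2-SVP plus 2.3 kcal/mol, give or take 0.7 kcal/mol, that span's farthest reach from its median; that margin is on the change of level alone. This step by the rule: -37.0 kcal/mol plus 2.3 kcal/mol comes to -34.7 kcal/mol; at B3LYP-D3(BJ)/def2-TZVP the calculation gives -34.5 kcal/mol; the two values lie 0.2 kcal/mol apart, inside the margin; without the median shift the two values lie 2.5 kcal/mol apart. With the geometries unchanged, a better level, ωB97M-V/def2-TZVP, gives this step a reaction energy of -45.2 kcal/mol.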